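The groups at the reacting atoms can be read from the drawing, `C[C:2](C)=[S+:8][O-:7].COc1cccc([C:4]#[CH:6])c1>>COc1cccc([C:4]2=[CH:6][O:7][S:8][C:2]2(C)C)c1`: two methyl groups sit on C2, a methoxyphenyl ring sits on C4, and C6 carries one hydrogen. As drawn, from left to right, this step is a 1,3-dipolar cycloaddition of a sulfine (a thiocarbonyl oxide) to an alkyne. On the left, the sulfine has C2 joined to S8 by a double bond and O7 bonded to S8, with a formal positive charge on S8 and a formal negative charge on O7. C2 carries no hydrogen. The alkyne is a terminal one, with the triple bond C4-C6 joining the ring-bearing carbon C4 to the end carbon C6. In the benzene ring, the methoxy group stands meta to the carbon that carries C4. On the right stands one molecule with a five-membered ring, in which S8 lies between C2 and O7, O7 between S8 and C6, and C4 between C6 and C2. Two bonds are new on this side: C2-C4 forms between the carbon with the two methyl groups and the carbon with the methoxyphenyl ring, and O7-C6 forms between the oxygen and the terminal carbon. C2-S8 drops to a single bond, and C4-C6 stands as a double bond inside the ring. No connection drawn on the left is gone. The product carries no formal charge. Both levels are run on one set of geometries, from B3LYP-D3(BJ)/def2-SVP; electronic energies in the gas phase are used throughout; by reaction energy is meant the difference between the separate, relaxed molecules of the two sides. This step's reaction energy reads -47.0 kcal/mol at B3LYP/def2-SVP and -56.4 kcal/mol at B3LYP-D3(BJ)/def2-SVP; the shift is -9.4 kcal/mol. Among the 679 steps counted for this class, the same change of level shifts the reaction energy by -8.7 kcal/mol in the median, by -10.6 kcal/mol to -6.5 kcal/mol in eight of ten; this step, one of those counted, lies inside that span. For a further step in this class, the estimate of the reaction energy at B3LYP-D3(BJ)/def2-SVP is the value at B3LYP/def2-SVP less 8.7 kcal/mol, allowing 2.2 kcal/mol (how far that span reaches from its median); it is the shift's spread that the margin measures: how near either level comes to the true value is another matter. For this step the rule yields -47.0 kcal/mol less 8.7 kcal/mol, that is -55.7 kcal/mol; the calculation at B3LYP-D3(BJ)/def2-SVP has -56.4 kcal/mol; the difference, 0.7 kcal/mol, is inside the margin. A basis as small as def2-SVP describes oxidised sulfur poorly. On the same geometries the more reliable ωB97M-V/def2-TZVP gives this step a reaction energy of -45.0 kcal/mol.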